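`CC(=O)[C:7](C)=[N+:5]=[N-:9].FC(F)(F)[C:8]#[CH:2]>>CC(=O)[C@:7]1(C)[N:5]=[N:9][CH:2]=[C:8]1C(F)(F)F`

`COC(=O)[C:7](C)=[N+:5]=[N-:9].FC(F)(F)[C:8]#[CH:2]>>COC(=O)[C@:7]1(C)[N:5]=[N:9][CH:2]=[C:8]1C(F)(F)F`

The pair shown is made of two reactions of a single class: each time, from left to right as drawn, a 1,3-dipolar cycloaddition of a diazo compound to an alkyne.

Same in both members: the alkyne, with a trifluoromethyl group on C8 and a hydrogen on C2, and the methyl group on C7 of the diazo compound. Each left-hand side is two separate molecules, that alkyne and a diazo compound in which C7 is double-bonded to N5, with a formal plus charge on N5 and a formal minus charge on N9. Each right-hand side is one neutral molecule holding a ring of five atoms, running C7, N5, N9, C2, C8 and back to C7. For both members the drawing changes in the same way. C7-C8 forms. N9-C2 forms. C7-N5 drops to a single bond. C8-C2 is a triple bond on the left-hand side and a double bond on the right-hand side. The two formal charges are gone, and no bond is lost outright.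

The one changed group is the acetyl group of the acetyl member, which is a methoxycarbonyl group in the methoxycarbonyl member. On each side it sits directly on C7, an atom whose bonds change. Its carbonyl carbon is bonded to C7 and carries a methyl group in the acetyl member and a methoxy group in the methoxycarbonyl member.

Only the medium changes; the reaction energies stay electronic and at B3LYP-D3(BJ)/def2-SVP; a difference of 1.0 kcal/mol or less is too close to call; above that, the lower reaction energy is the more negative or less positive one; either member's reaction energy is a difference between the separate, relaxed molecules of the two sides: right-hand side less left-hand side; the four numbers rest on the structures optimised in the gas phase.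

In the gas phase, -51.6 kcal/mol is computed as the reaction energy of the acetyl member, -52.1 kcal/mol as that of the methoxycarbonyl member: a difference of 0.5 kcal/mol, too close to call.

For the reaction energy in a conductor-like polarizable continuum model of acetonitrile the calculation returns -50.8 kcal/mol for the acetyl member and -52.3 kcal/mol for the methoxycarbonyl member, so that the methoxycarbonyl member lies 1.5 kcal/mol lower.

The difference, the methoxycarbonyl member's reaction energy less the acetyl member's, is what a formal exchange would cost or give: the methoxycarbonyl member's reaction forwards together with the acetyl member's backwards.

The shifts from the gas phase to the conductor-like model of acetonitrile are +0.8 kcal/mol (the acetyl member) and -0.2 kcal/mol (the methoxycarbonyl member); with its sign, the difference is -0.5 kcal/mol before and -1.5 kcal/mol after the change, 1.0 kcal/mol apart.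

For 329 counted pairs from 315 reactions of the class, 0.6 kcal/mol is the median size of a difference's change, 1.0 kcal/mol that of a reaction energy's shift; in eight pairs out of ten the change is 1.6 kcal/mol or less; 261 pairs can be ranked in the gas phase, and in the conductor-like model of acetonitrile the ranking is unchanged in 227, reversed in none and lost, as too close, in 34; the pairs counted for the class include this pair.

If a further pair from the class is to be judged, estimate the difference in the conductor-like model of acetonitrile by the one in the gas phase; eight times out of ten the two lie within 1.6 kcal/mol; of the 261 ranked pairs the ranking survives in 227; one reaction energy alone shifts by 1.0 kcal/mol in the median, more than the 0.6 kcal/mol of a difference but short of double; what is measured is the change of medium, not the error of the continuum model.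

For this pair the rule is off by 1.0 kcal/mol, a miss within the 1.6 kcal/mol that covers eight pairs in ten; the call is too close in the gas phase; in the conductor-like model of acetonitrile the lower reaction energy belongs to the methoxycarbonyl member.

How often such an estimate holds was counted on some computed cases of the class; for further cases it may hold less often.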